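What happens to the bonds of this molecule in this step, and what margin do I keep on the barrier of a further step like it?

Start with the drawing, `C#[C:7][CH2:5][C:8](=C)[N:9](C)C>>C=[C:8]=[CH2:5].C#[C:7][N:9](C)C`, where a dimethylamino group sits on C8 and a terminal alkyne ends at C7. The bonds that change in this step: a carbon-nitrogen bond forms, a carbon-carbon bond breaks, a carbon-nitrogen bond breaks and a carbon-carbon single bond becomes a double bond; the members of its class, steps that start from one molecule, drawn from two public data sets and recomputed here, share this pattern. For the class it counts which bonds change and which of them share an atom, nothing else in the molecule; no member has more than 10 non-hydrogen atoms.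

The starting molecule is one open chain. C8 is an alkene carbon: it carries a double bond to a methylene end, a single bond to N9 and a single bond to C5. C5 is a methylene carbon that links C8 to C7. C7 is the inner carbon of the alkyne, with a triple bond to a carbon bearing one hydrogen. N9 bears two methyl groups.

In the step, N9-C7 forms and N9-C8 breaks, which passes the dimethylamino group from C8 to C7. C5-C7 breaks, and this parts the chain into two molecules. C5-C8 rises to a double bond. At the saddle point, C5, C7, N9 and C8 form a ring of four atoms. The products are an allene, `C=[C:8]=[CH2:5]`, in which C8 now bears two double bonds, and an ynamine, `C#[C:7][N:9](C)C`, in which C7 now bears N9.

Both barriers count from the minimum at the reactant end of the path, at B3LYP-D3(BJ)/def2-SVP in the gas phase, with geometries and harmonic frequencies of that level; in this class one molecule passes through the saddle point. The zero-point energy is the vibrational energy left at absolute zero; the saddle point's share less the starting point's is added to the electronic barrier. -2.5 kcal/mol: that is the correction of this step, whose barrier is 85.8 kcal/mol in electronic energy and 83.3 kcal/mol with zero-point energy. 387 steps of the class are counted: their median correction is -2.6 kcal/mol, and four of five run from -3.4 kcal/mol to -1.6 kcal/mol; this step's correction lies inside that range. An estimate for a further step of the class: its electronic barrier with 2.6 kcal/mol taken off, give or take 1.0 kcal/mol; at least four counted steps in five bear that out. Checked on this step itself: 83.2 kcal/mol from the rule, 83.3 kcal/mol from the calculation, a distance of 0.1 kcal/mol, inside the margin.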